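Reading the drawing before any numbers: `O=c1o[cH:5][cH:1][cH:2][cH:9]1.C[Si](C)(C)O[CH:8]=[CH2:4]>>C[Si](C)(C)O[C@@H:8]1[C@@H:5]2OC(=O)[C@@H:9]([CH:2]=[CH:1]2)[CH2:4]1`. The ring partner `O=c1[cH:9][cH:2][cH:1][cH:5]o1` is a six-membered lactone. In it C5 sits on the ring oxygen, C9 sits next to the carbonyl carbon, and C1 and C2 lie between them. The alkene `[CH2:4]=[CH:8]O[Si](C)(C)C` has a bare methylene end, C4, and its other carbon, C8, carries the trimethylsiloxy group. Two bonds form, C9-C4 and C5-C8, which bridges the ring, and C2-C1 gains double-bond character while C4-C8, C1-C5 and C2-C9 drop to single bonds. The second member keeps the same ring partner and the same methylene end but uses `[CH2:4]=[CH:8]C1CC1`, with a cyclopropyl group on C8. That is the one change, and it sits directly on an atom that takes on a new bond.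

The forecaster reasoned that the conjugated carbonyl would make the ring pair best with an electron-rich alkene. It argued that the comparison would come down to how strongly each group would raise the alkene's occupied orbital and stabilize positive charge building on C8. It reasoned that an oxygen lone pair on C8 would do both strongly. The forecaster judged that the cyclopropyl group would donate much more weakly through its bent ring bonds. It concluded that the trimethylsiloxy member would have the lower barrier, and it guessed a figure for the gap.

What follows is electronic energy at ωB97M-V/def2-TZVP on geometries from B3LYP-D3(BJ)/def2-SVP in the gas phase wherever nothing else is named, with each barrier counted from the separated molecules. The blind forecast that the trimethylsiloxy member would have the lower barrier does not hold: the barrier in electronic energy above the separated molecules at ωB97M-V/def2-TZVP//B3LYP-D3(BJ)/def2-SVP in the gas phase for the trimethylsiloxy member, 23.8 kcal/mol, is higher than that for the cyclopropyl member, 21.5 kcal/mol. On the size of the gap, the blind forecast of 5.0 kcal/mol for the gap by which the trimethylsiloxy member would lie below the other, both barriers taken in electronic energy above the separated molecules at ωB97M-V/def2-TZVP//B3LYP-D3(BJ)/def2-SVP in the gas phase, came out 7.3 kcal/mol too large. Set side by side, the barrier in electronic energy above the separated molecules at ωB97M-V/def2-TZVP//B3LYP-D3(BJ)/def2-SVP in the gas phase of the trimethylsiloxy member lies 2.3 kcal/mol above that of the cyclopropyl member.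

Now the transition states, and a note for later: the charges are IAO charges and the bond orders are of Wiberg's kind, in the IAO basis, at B3LYP-D3(BJ)/def2-SVP. Start with C5-C8, the new bond at the carbon holding the varied group. The two members are about the same in the C5-C8 distance and the charge on C9, all at the transition state. Next comes C9-C4, at the methylene end: C9-C4 at the transition state of the trimethylsiloxy member, 2.14 Å, is shorter than that bond at the transition state of the cyclopropyl member, 2.21 Å. Looking inside each member, C5-C8 at the transition state of the trimethylsiloxy member, 2.21 Å, is longer than C9-C4, 2.14 Å, and C9-C4 at the transition state of the cyclopropyl member, 2.21 Å, and C5-C8, 2.20 Å, are about the same. At the transition state of the cyclopropyl member, C9-C4 and C5-C8 are about equally far along. As for position along the path, the transition state of the trimethylsiloxy member is central, and the transition state of the cyclopropyl member is early.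

Then the charges, beginning at the carbon holding the group: the charge on C8 at the transition state of the cyclopropyl member, -0.13 e, is more negative than that at the transition state of the trimethylsiloxy member, 0.08 e. The other two carbons complete the set: the charge on C4 at the transition state of the cyclopropyl member, -0.27 e, is more positive than that at the transition state of the trimethylsiloxy member, -0.31 e, and the charge on C5 at the transition state of the trimethylsiloxy member, 0.05 e, is more negative than that at the transition state of the cyclopropyl member, 0.08 e.

Where the step ends: the reaction energy in electronic energy between the separate, relaxed molecules of the two sides at ωB97M-V/def2-TZVP//B3LYP-D3(BJ)/def2-SVP in the gas phase for the cyclopropyl member, -30.5 kcal/mol, is lower than that for the trimethylsiloxy member, -28.8 kcal/mol. One more pair of barriers to keep in these notes: the barrier in electronic energy above the separated molecules at B3LYP-D3(BJ)/def2-SVP in the gas phase for the cyclopropyl member, 17.6 kcal/mol, and that for the trimethylsiloxy member, 17.1 kcal/mol, are about the same.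

Does the C9-C4 distance at the transition state go along with the barrier here?

In this pair the lower barrier in electronic energy above the separated molecules at ωB97M-V/def2-TZVP//B3LYP-D3(BJ)/def2-SVP in the gas phase goes with the longer C9-C4 distance at the transition state.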